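`COC(=O)[C@@:2]12[C@H](Br)[C@@H](C)[C@@H:6]([CH:1]=[CH:3]1)[O:9][C:4]2=O`

C2 is quaternary. It carries the ester group and the lactone carbonyl carbon C4, and it is bonded to C3 and to the carbon that bears the bromine. C6 carries the ring oxygen O9, and its ring neighbour bears the methyl group. C4 and O9 form a two-atom bridge between C2 and C6. C3 and C1 share the one carbon-carbon double bond of the reactant.

I write the step down: `COC(=O)[C@@:2]12[C@H](Br)[C@@H](C)[C@@H:6]([CH:1]=[CH:3]1)[O:9][C:4]2=O>>COC(=O)[C:2]1=[CH:3][CH:1]=[CH:6][C@H](C)[C@H]1Br.O=[C:4]=[O:9]`.

The step drawn here, read from left to right, is a retro-Diels-Alder loss of carbon dioxide from the bicyclic adduct of a 2-pyrone and an alkene.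

I take the bonds one at a time. C2-C4 breaks. C6-O9 breaks. C2-C3 rises to a double bond, and so does C1-C6. C3-C1 drops to a single bond. O9-C4 rises to a double bond, and C4 leaves with both oxygens as carbon dioxide. The ring left behind has six carbons and two conjugated double bonds, with the ester group still on it.

What height should I brace for? The forecaster reasoned that the ester group on C2 should conjugate with the forming C2-C3 double bond. That should lower the barrier compared with an unsubstituted bridge. The forecaster expected the barrier of a thermal cycloreversion that expels carbon dioxide. The forecaster also expected a clearly exothermic reaction energy. It reasoned that a bicyclic lactone would pass into a conjugated diene plus a very stable small molecule. It thought that one molecule becoming two would add to the driving force.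

Now I need an energy. Unless something else is named, an energy here is an electronic energy at ωB97M-V/def2-TZVP on geometries from B3LYP-D3(BJ)/def2-SVP in the gas phase, and a barrier is counted from the reactant at its lowest located minimum. The calculation lands on a barrier in electronic energy above the reactant at its lowest located minimum at ωB97M-V/def2-TZVP//B3LYP-D3(BJ)/def2-SVP in the gas phase that comes to 36.2 kcal/mol.

The blind forecast of 28.0 kcal/mol for the barrier in electronic energy above the reactant at its lowest located minimum at ωB97M-V/def2-TZVP//B3LYP-D3(BJ)/def2-SVP in the gas phase came out 8.2 kcal/mol too low.

I commit to that saddle point and change only the kind of energy. My first stop is a barrier in electronic energy with zero-point energy above the reactant at its lowest located minimum at ωB97M-V/def2-TZVP//B3LYP-D3(BJ)/def2-SVP in the gas phase that comes to 33.8 kcal/mol. Enthalpy is the next kind. For it I write down a barrier in enthalpy above the reactant at its lowest located minimum at ωB97M-V/def2-TZVP//B3LYP-D3(BJ)/def2-SVP in the gas phase that comes to 34.1 kcal/mol. Then comes free energy, with harmonic modes. The calculation has a barrier in free energy (harmonic, 1 atm) above the reactant at its lowest located minimum at ωB97M-V/def2-TZVP//B3LYP-D3(BJ)/def2-SVP in the gas phase that comes to 33.6 kcal/mol. The low modes are next. Their other treatment yields a barrier in free energy (low modes after Grimme, 1 atm) above the reactant at its lowest located minimum at ωB97M-V/def2-TZVP//B3LYP-D3(BJ)/def2-SVP in the gas phase that comes to 33.5 kcal/mol.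

One setting remains. A standard state names the fixed pressure or concentration at which a species is counted, and for a dissolved species that is a concentration. On the concentration scale I take a barrier in free energy (harmonic, 1 M) above the reactant at its lowest located minimum at ωB97M-V/def2-TZVP//B3LYP-D3(BJ)/def2-SVP in the gas phase that comes to 33.6 kcal/mol. Its low-mode partner is a barrier in free energy (low modes after Grimme, 1 M) above the reactant at its lowest located minimum at ωB97M-V/def2-TZVP//B3LYP-D3(BJ)/def2-SVP in the gas phase that comes to 33.5 kcal/mol.

Now the starting point of the count. There is one reactant here, and the other zero is the minimum at the reactant end of the path. Counted from it, I find a barrier in electronic energy above the minimum at the reactant end of the path at ωB97M-V/def2-TZVP//B3LYP-D3(BJ)/def2-SVP in the gas phase that comes to 35.1 kcal/mol.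

Last, where the step leads. The step has a reaction energy in electronic energy between the minima at the two ends of the path at ωB97M-V/def2-TZVP//B3LYP-D3(BJ)/def2-SVP in the gas phase that comes to -18.2 kcal/mol. I also note a reaction energy in electronic energy between the minima at the two ends of the path at B3LYP-D3(BJ)/def2-SVP in the gas phase that comes to -23.3 kcal/mol. Then comes a reaction energy in electronic energy between the separate, relaxed molecules of the two sides at ωB97M-V/def2-TZVP//B3LYP-D3(BJ)/def2-SVP in the gas phase that comes to -12.6 kcal/mol.

The blind forecast of -16.0 kcal/mol for the reaction energy in electronic energy between the separate, relaxed molecules of the two sides at ωB97M-V/def2-TZVP//B3LYP-D3(BJ)/def2-SVP in the gas phase came out 3.4 kcal/mol too low.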